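`Br[C:8]#[N+:3][O-:9].[CH2:2]=[O:1]`

Five atoms make up the ring in which the bonds change at the saddle point of this step, C8, N3, O9, C2 and O1 in that sequence around it, and the reaction as drawn is `Br[C:8]#[N+:3][O-:9].[CH2:2]=[O:1]>>Br[C:8]1=[N:3][O:9][CH2:2][O:1]1`.

The step drawn here, read from left to right, is a 1,3-dipolar cycloaddition of a nitrile oxide to a carbonyl group.

The nitrile oxide `[O-:9][N+:3]#[C:8]Br` supplies three of these atoms, C8, N3 and O9, and formaldehyde, `[CH2:2]=[O:1]`, supplies the other two, C2 and O1. In the nitrile oxide a chain runs from a bromine atom through C8 and N3 to O9. C8 is triply bonded to N3, N3 carries a formal positive charge, and O9, joined to N3 by a single bond, carries a formal negative charge. In formaldehyde, C2 and O1 are doubly bonded, and C2 bears two hydrogen atoms.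

Two new bonds must form, and each joins an end of the chain C8, N3, O9 to an end of the carbonyl group. C8-O1 is a new bond between the carbon atom of the nitrile oxide and the carbonyl oxygen atom. O9-C2 is a new bond between the oxygen atom of the nitrile oxide and the carbonyl carbon atom. As drawn, nothing breaks: O1-C2 drops to a single bond, and C8-N3 goes from a triple bond to a double bond. O9-N3 is drawn as a single bond on both sides.

The product `Br[C:8]1=[N:3][O:9][CH2:2][O:1]1` is a five-membered ring of C8, N3, O9, C2 and O1, and it carries no formal charges. C8 starts with two neighbours, the bromine atom and N3, and ends with three, the bromine atom, N3 and O1. C2 starts with three neighbours, the two hydrogen atoms and O1, and ends with four, these three and O9. O9 starts with the one neighbour N3 and ends with two, N3 and C2. Of the reacting atoms, N3, O9 and O1 carry no substituent, C8 bears the bromine atom and C2 the two hydrogen atoms.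

Counted from the complex of the two partners, the energies are electronic, at B3LYP-D3(BJ)/def2-SVP in the gas phase; how far a bond has come is measured by the share made of its change in Wiberg bond order from end to end of the path.

This step's barrier is 13.3 kcal/mol and its reaction energy -33.5 kcal/mol.

At the saddle point C8-O1 measures 2.00 Å (bond order 0.28) and O9-C2 measures 2.09 Å (bond order 0.32).

On the mean the two forming bonds have come 29% of their way at the saddle point; the 50 steps of its class computed alike show a median of 30%, eight of ten between 27% and 31%: this step lies inside that span.

Of these steps the half with a reaction energy of -28.4 kcal/mol or under has its saddle points at a median of 29%, the other half at 31%: in this class the bonds have come less far at the saddle points of the more downhill steps; this step is of the more downhill half.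

Taken class by class, 154 classes computed alike: the classes' saddle points lie at a median of 26% in the third with the most downhill median reaction energies (-108.0 kcal/mol to -35.0 kcal/mol), 39% in the middle third, 51% in the third at the uphill end (-10.0 kcal/mol to +38.3 kcal/mol); this step's class, at -28.4 kcal/mol, belongs to the middle third; for related steps textbooks know this direction, the more downhill the earlier the saddle point, as the Hammond postulate.

Within 3 points of the median of this step's class: there lie eight of ten or more of its steps, and so much a next step of the class has to allow for; less far the more downhill that next step is. On the same geometries the more reliable ωB97M-V/def2-TZVP gives this step a reaction energy of -43.0 kcal/mol. At ωB97M-V/def2-TZVP the median reaction energy for this step's class would be about -38 kcal/mol in place of -28.4 kcal/mol.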